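The bonds we have to talk about stand in `O=[C:3]1[CH2:4][C:5](F)=[CH:1][C@@H:7](c2ccccc2)[O:2]1>>O=[C:3]=[O:2].F[C:5](=[CH2:4])/[CH:1]=[CH:7]/c1ccccc1`: C4-C3 and C7-O2 break. C4-C5 rises to a double bond, C1-C7 rises to a double bond, O2-C3 rises to a double bond, and C5-C1 drops to a single bond. The ring of six atoms on the left, with fluorine on C5 and the phenyl group on C7, opens, and carbon dioxide leaves with C3 and O2. As drawn, from left to right, this step is a retro-hetero-Diels-Alder loss of carbon dioxide from a 3,6-dihydro-2-pyranone to a diene.

We have two questions on the board. How high is the saddle point that connects these two sides? And how far do that number and the reaction energy differ from one level to the next?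

We keep one set of structures throughout: the saddle point and the minima on both sides are optimised at B3LYP-D3(BJ)/def2-SVP in the gas phase, and each other level we bring up is a single point on those geometries. Unless something else is named, an energy here is an electronic energy at B3LYP-D3(BJ)/def2-SVP in the gas phase, and a barrier is counted from the reactant at its lowest located minimum.

Our starting entry on the board is a barrier of 27.8 kcal/mol in electronic energy above the reactant at its lowest located minimum at B3LYP-D3(BJ)/def2-SVP in the gas phase. Beside it we write a reaction energy in electronic energy between the separate, relaxed molecules of the two sides at B3LYP-D3(BJ)/def2-SVP in the gas phase that comes to -4.8 kcal/mol. What does the dispersion term contribute to the climb? At B3LYP-D3(BJ)/def2-SVP, in electronic energy, the D3(BJ) dispersion term moves the barrier, counted from the reactant at its lowest located minimum, by 0.0 kcal/mol, which counts as about the same.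

Now we remove that term from the calculation and write the pair again. The first entry of the new pair is a barrier of 27.8 kcal/mol in electronic energy above the reactant at its lowest located minimum at B3LYP/def2-SVP//B3LYP-D3(BJ)/def2-SVP in the gas phase. Its partner is a reaction energy in electronic energy between the separate, relaxed molecules of the two sides at B3LYP/def2-SVP//B3LYP-D3(BJ)/def2-SVP in the gas phase that comes to -10.5 kcal/mol.

Next on the board comes a different level, with its own basis set. The entry here is a barrier of 37.5 kcal/mol in electronic energy above the reactant at its lowest located minimum at M06-2X/6-31G(d)//B3LYP-D3(BJ)/def2-SVP in the gas phase. For the two sides we note a reaction energy in electronic energy between the separate, relaxed molecules of the two sides at M06-2X/6-31G(d)//B3LYP-D3(BJ)/def2-SVP in the gas phase that comes to 1.4 kcal/mol. Set against B3LYP-D3(BJ)/def2-SVP, M06-2X/6-31G(d)//B3LYP-D3(BJ)/def2-SVP raises the barrier, counted from the reactant at its lowest located minimum, by 9.7 kcal/mol, both in electronic energy in the gas phase.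

Three entries remain, and they share one functional and differ in basis set. We take the basis sets in turn, beginning with the one from our starting entry. That column opens with a barrier of 36.1 kcal/mol in electronic energy above the reactant at its lowest located minimum at ωB97X-D/def2-SVP//B3LYP-D3(BJ)/def2-SVP in the gas phase. We pair it with a reaction energy in electronic energy between the separate, relaxed molecules of the two sides at ωB97X-D/def2-SVP//B3LYP-D3(BJ)/def2-SVP in the gas phase that comes to 0.4 kcal/mol. Set against B3LYP-D3(BJ)/def2-SVP, ωB97X-D/def2-SVP//B3LYP-D3(BJ)/def2-SVP raises the barrier, counted from the reactant at its lowest located minimum, by 8.3 kcal/mol, both in electronic energy in the gas phase.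

With the second basis set, we write a barrier of 32.2 kcal/mol in electronic energy above the reactant at its lowest located minimum at ωB97X-D/6-311+G(d,p)//B3LYP-D3(BJ)/def2-SVP in the gas phase. The two sides give a reaction energy in electronic energy between the separate, relaxed molecules of the two sides at ωB97X-D/6-311+G(d,p)//B3LYP-D3(BJ)/def2-SVP in the gas phase that comes to -4.2 kcal/mol. Set against B3LYP-D3(BJ)/def2-SVP, ωB97X-D/6-311+G(d,p)//B3LYP-D3(BJ)/def2-SVP raises the barrier, counted from the reactant at its lowest located minimum, by 4.4 kcal/mol, both in electronic energy in the gas phase.

The last basis set of the three brings a barrier of 32.9 kcal/mol in electronic energy above the reactant at its lowest located minimum at ωB97X-D/def2-TZVP//B3LYP-D3(BJ)/def2-SVP in the gas phase. We note for the two sides a reaction energy in electronic energy between the separate, relaxed molecules of the two sides at ωB97X-D/def2-TZVP//B3LYP-D3(BJ)/def2-SVP in the gas phase that comes to -5.2 kcal/mol. Set against B3LYP-D3(BJ)/def2-SVP, ωB97X-D/def2-TZVP//B3LYP-D3(BJ)/def2-SVP raises the barrier, counted from the reactant at its lowest located minimum, by 5.1 kcal/mol, both in electronic energy in the gas phase.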